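`Fc1cccc([C:9]2=[CH:6][C@@H:3]3O[C@H:7]2[CH:4]=[CH:2]3)c1`

The fluorophenyl ring sits on C9, and C9 is double-bonded to C6, which carries only hydrogen. C9 is also joined to the bridgehead carbon C7, and C6 to the other bridgehead carbon, C3. One oxygen bridges C3 and C7. The other alkene, between C2 and C4, bears hydrogens and nothing else; C2 hangs on C3 and C4 hangs on C7.

Written out, the step is `Fc1cccc([C:9]2=[CH:6][C@@H:3]3O[C@H:7]2[CH:4]=[CH:2]3)c1>>Fc1cccc(-[c:9]2[cH:6][cH:3]o[cH:7]2)c1.[CH:2]#[CH:4]`.

As drawn, from left to right, this step is a retro-Diels-Alder loss of an alkyne from a 7-oxanorbornadiene to a furan.

C3-C2 and C7-C4 break, so C2 and C4 leave as acetylene, while C3, C6, C9, C7 and the oxygen stay behind as a five-membered furan ring with the aryl group still on C9.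

The forecaster expected one stage through a single saddle point. It reasoned that building the furan ring should offset the cost of making acetylene, and it expected that gain to keep the barrier down. The forecaster thought the aryl group would set the two breaking bonds apart. Stretching C3-C2 should leave partial radical character at C3, and that character should reach through C6 to C9 and into the aryl ring. Stretching C7-C4 would place that character at C7, and it could reach only as far as C6 with no aryl group to help. The forecaster concluded that C3-C2 would change before C7-C4. The forecaster judged that the transition state would be central, with both bonds stretched but neither severed.

Now the calculation. Barriers are counted from the minimum at the reactant end of the path; unless something else is named they are given in electronic energy, in the gas phase, at B3LYP-D3(BJ)/def2-SVP. The bond orders are of Wiberg's kind, in the IAO basis. Close to the top of the climb, the bonds to look at are C3-C2 and C7-C4. At 51% of the stretch of the path in which the bonds change the electronic energy at B3LYP-D3(BJ)/def2-SVP in the gas phase is 36.9 kcal/mol above the minimum at the reactant end of the path, with C3-C2 at 2.21 Å (bond order 0.38), C7-C4 at 2.08 Å (0.44).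

Where does the transition state lie? The transition state lies at 52% of the stretch of the path in which the bonds change. The blind forecast that the transition state would be central holds: judged by how far the bond changes have come, the transition state is central.

How high does the path go? The climb comes out as a barrier in electronic energy above the minimum at the reactant end of the path at B3LYP-D3(BJ)/def2-SVP in the gas phase that comes to 36.9 kcal/mol. Beside it stands a barrier in electronic energy above the minimum at the reactant end of the path at ωB97M-V/def2-TZVP//B3LYP-D3(BJ)/def2-SVP in the gas phase that comes to 41.6 kcal/mol. The blind forecast of 31.0 kcal/mol for the barrier in electronic energy above the minimum at the reactant end of the path at B3LYP-D3(BJ)/def2-SVP in the gas phase lies 5.9 kcal/mol under the calculated value.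

Do C3-C2 and C7-C4 change together or one after the other? C3-C2 reaches half of its change at 43% of the stretch of the path in which the bonds change, and C7-C4 reaches half of its change at 48% of that stretch. The blind forecast that C3-C2 would change before C7-C4 along the path stays open: the calculation does not settle it. As for the shape of the whole path, the forecast that the path would run in one stage holds: the path runs in one stage.

Over on the product side of the path, the bonds to read are again C3-C2 and C7-C4. At 99% of the stretch of the path in which the bonds change the electronic energy at B3LYP-D3(BJ)/def2-SVP in the gas phase is 21.2 kcal/mol above the minimum at the reactant end of the path, with C3-C2 at 2.66 Å (bond order 0.05), C7-C4 at 2.60 Å (0.05). At 99% of that stretch the path is not yet at its end: the energy there lies 9.6 kcal/mol above the minimum at the product end of the path. The calculation gives a reaction energy in electronic energy between the minima at the two ends of the path at B3LYP-D3(BJ)/def2-SVP in the gas phase that comes to 11.6 kcal/mol.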